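The question: in `CC(C)[n:2]1[n:4][c:8](-c2ccccc2)[o:3][c:9]1=O>>CC(C)[N-:2][N+:4]#[C:8]c1ccccc1.O=[C:9]=[O:3]`, which bonds change between the labelled atoms, and how high is the barrier of this step?

The step drawn here, read from left to right, is a loss of carbon dioxide from a 1,3,4-oxadiazol-2(3H)-one to a nitrile imine.

Two ring bonds have to be broken, C8-O3 and N2-C9, and what has to be made is multiple bonding between atoms already joined, in C9-O3 and C8-N4. The reactant is one neutral molecule built on a five-membered ring, which runs N2, N4, C8, O3, C9 and back to N2. C8 and C9 are the two ring carbons, with the ring oxygen O3 between them. N2 and N4 are neighbours, and C8-N4 is the double bond of the ring. C9 is a carbonyl carbon: outside the ring it carries a double-bonded oxygen, and inside the ring it is bound to N2 and O3. N2 carries an isopropyl group, attached through the central carbon that also bears two methyl groups. C8 carries a phenyl group, attached directly through one of its ring carbons. N4 and O3 carry no substituent, and no atom of the five-membered ring bears hydrogen.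

Breaking C8-O3 and N2-C9 opens the ring in two places and divides the molecule into two fragments. In the smaller one, C9-O3 rises to a double bond, so C9 now bears two double bonds to oxygen. The other is an open chain of N2, N4 and C8 with both substituents on its ends: C8-N4 rises to a triple bond, N4 bears a formal positive charge and N2 a formal negative charge. N4-N2 is drawn as a single bond on both sides.

On geometries from B3LYP-D3(BJ)/def2-SVP throughout: electronic energies in the gas phase, with barriers from the reactant at its lowest located minimum. This step's barrier reads 58.5 kcal/mol at M06-2X/def2-TZVP and 60.0 kcal/mol at ωB97M-V/def2-TZVP, a move by +1.5 kcal/mol. That move has a median of +0.7 kcal/mol in its class (35 steps computed alike) and runs from +0.5 kcal/mol to +1.4 kcal/mol in eight of ten: this step lies over the upper end of that span. For a next step of this class computed alike: add the class's median to the barrier at M06-2X/def2-TZVP and allow for 0.7 kcal/mol: so near the sum came to the barrier at ωB97M-V/def2-TZVP in eight of ten or more of these steps. This step's own sum, 59.2 kcal/mol, misses its barrier at ωB97M-V/def2-TZVP by 0.8 kcal/mol: more than the allowance.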